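Groups around the reacting atoms, read straight off the drawing: `C[C:9]([CH3:8])=[CH:5][C-:3](C)[N+:2]#[C:10]C1CCC1>>C[C:9](=[CH2:8])/[CH:5]=[C:3](C)\[N:2]=[CH:10]\C1CCC1`.

As drawn, from left to right, this step is a [1,6] shift of hydrogen from a methyl group, cis to the dipole on the far carbon of the vinyl group, to the nitrile carbon of a C-vinyl nitrile ylide, giving a 2-azatriene.

C10, the carbon that takes up the hydrogen, carries a cyclobutyl group and is drawn triply bonded to the nitrogen, with no hydrogen of its own in the reactant. N2 bears the formal positive charge and C3 the formal negative charge, and C3 also carries a methyl group. C5 bears one hydrogen and is drawn doubly bonded to C9. C9 carries two methyl groups, and C8 is the carbon of the one that gives up H8. In the step, H8 passes from C8 to C10: the H8-C8 bond breaks and the H8-C10 bond forms. C8-C9 rises to a double bond, C9-C5 drops to a single bond, and C5-C3 rises to a double bond. In the product, C8 is a methylene end with two hydrogens, and C10 bears the former H8 beside the cyclobutyl group, with a carbon-nitrogen double bond in place of the triple bond. Both formal charges are gone from the drawing.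

A barrier is counted from the reactant at its lowest located minimum; one level serves throughout, B3LYP-D3(BJ)/def2-SVP, and the energies are electronic; the structures are the gas-phase ones throughout, and a solvent model is laid on them in single-point calculations. From the gas phase to a conductor-like polarizable continuum model of toluene this step's barrier goes from 11.4 kcal/mol to 12.0 kcal/mol, a shift of +0.6 kcal/mol with the change of medium. Taking the 166 counted steps of the class together, the shifts centre on a median of +0.6 kcal/mol, with eight of ten inside +0.4 kcal/mol to +0.8 kcal/mol; this step does not belong to those counted and lies within that span. For a further step that belongs to this class, add 0.6 kcal/mol to its barrier in the gas phase to estimate the one in the conductor-like model of toluene, the margin being 0.2 kcal/mol (so far does the span reach from its median); the margin speaks of the shift alone and leaves open whether the continuum model is right. Put to this step, the rule gives 11.4 kcal/mol plus 0.6 kcal/mol, or 12.0 kcal/mol: to the tenth the barrier computed in the conductor-like model of toluene; had nothing been added, 0.6 kcal/mol would lie between the two.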